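`C/[CH:8]=[CH:5]/[C:9](C)(O)[OH:7]`

I read a scheme like this the way I read any rearrangement: what is attached to what, and what has moved. At the reactant end nothing has changed yet, so take the starting material as drawn. C9 carries a methyl group and two hydroxyl groups, one of them through O7. C9 is also joined to C5, and C5 is doubly bonded to C8, which carries the other methyl group. The reaction as drawn is `C/[CH:8]=[CH:5]/[C:9](C)(O)[OH:7]>>C[CH:8]([OH:7])/[CH:5]=[C:9](\C)O`. Compare the two sides. O7 is bonded to C9 on the left and to C8 on the right. C8-O7 forms. C9-O7 breaks. C8-C5 drops to a single bond, and C9-C5 rises to a double bond. The second hydroxyl group and both methyl groups stay on the carbons that carry them on the left. The hydroxyl group has moved across a chain of three carbons, and the double bond has moved with it. No hydrogen changes place in the drawing apart from the one that travels on O7. Four bonds change in all, and O7 is the atom to keep an eye on. The reacting atoms C8, C5, C9 and O7 form a ring of four atoms at the transition state.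

Two conventions go with everything that comes. The level is B3LYP-D3(BJ)/def2-SVP in the gas phase and the energies are given in electronic energy, unless something else is named; a barrier is counted from the minimum at the reactant end of the path. The bond orders are of Wiberg's kind, in the IAO basis.

Now watch O7, with C9 on one side and C8 on the other. At 25% of the stretch of the path in which the bonds change the electronic energy at B3LYP-D3(BJ)/def2-SVP in the gas phase is 44.9 kcal/mol above the minimum at the reactant end of the path, with C8-O7 at 2.36 Å (bond order 0.08), C9-O7 at 1.82 Å (0.68).

Where on the path does the transition state lie? The transition state lies at 57% of the stretch of the path in which the bonds change. Judged by how far the bond changes have come, the transition state is central.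

How high is the climb to that point? The calculation gives a barrier in electronic energy above the minimum at the reactant end of the path at B3LYP-D3(BJ)/def2-SVP in the gas phase that comes to 64.5 kcal/mol. Beside it stands a barrier in electronic energy above the minimum at the reactant end of the path at ωB97M-V/def2-TZVP//B3LYP-D3(BJ)/def2-SVP in the gas phase that comes to 65.3 kcal/mol.

The two carbon-oxygen bonds are what I care about next: C9-O7 breaks and C8-O7 forms in the same step. Do they change together, or one after the other? Along the path C8-O7 lags behind C9-O7. C9-O7 reaches half of its change at 43% of the stretch of the path in which the bonds change, while C8-O7 reaches half of its change at 64% of that stretch.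

Now take O7 and its two carbons, C8 and C9, once more. At 76% of the stretch of the path in which the bonds change the electronic energy at B3LYP-D3(BJ)/def2-SVP in the gas phase is 55.6 kcal/mol above the minimum at the reactant end of the path, with C8-O7 at 1.90 Å (bond order 0.65), C9-O7 at 2.31 Å (0.12). At 76% of that stretch the path is not yet at its end: the energy there lies 49.6 kcal/mol above the minimum at the product end of the path. The step comes with a reaction energy of 6.0 kcal/mol in electronic energy between the minima at the two ends of the path at B3LYP-D3(BJ)/def2-SVP in the gas phase.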